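Question: which bonds change in the step `CN(N)[NH:8][C:1](=O)[CH3:7]>>CN(N)[N:8]=[C:1]=O.[CH4:7]`, and how high is its barrier? Answer: in the reactant `[CH3:7][C:1](=O)[NH:8]N(C)N`, N8 bears H8, the carbonyl carbon C1 and a further nitrogen, and that further nitrogen carries a methyl group and an amino group. C1 bears a doubly bonded oxygen and C7, the carbon of a methyl group, which makes C1, its oxygen and C7 an acetyl group on N8. In this step a carbon-hydrogen bond forms, a carbon-carbon bond breaks, a hydrogen-nitrogen bond breaks and a carbon-nitrogen single bond becomes a double bond; the steps of its class, steps that start from one molecule, taken from two public data sets and computed anew, all share this pattern of bonds between the same elements. The class takes in which changing bonds share an atom and leaves out all else in a structure; in size the members go up to 9 non-hydrogen atoms. The reactant is one molecule, and the step gives two. The N8-H8 bond breaks and the C7-H8 bond forms. The C7-C1 bond breaks, and N8-C1 rises to a double bond. C7, with its three hydrogens and the former H8, is the methane molecule `[CH4:7]`. At the saddle point, H8, N8, C1 and C7 stand in a ring of four atoms. New in the other product, `CN(N)[N:8]=[C:1]=O`, is the isocyanate unit: C1 now has two neighbours, N8 and the oxygen, each by a double bond, and N8 has two neighbours, C1 and the further nitrogen. Measured from the minimum at the reactant end of the path, the two barriers share one level, B3LYP-D3(BJ)/def2-SVP in the gas phase, which also gave geometries and harmonic frequencies; in this class one molecule passes through the saddle point. At absolute zero the vibrations still hold energy, the zero-point energy; its change up to the saddle point corrects the electronic barrier. A correction of -6.0 kcal/mol leads from this step's barrier of 83.0 kcal/mol in electronic energy to 77.0 kcal/mol with zero-point energy. Over 163 counted steps of the class: a median correction of -5.1 kcal/mol, -6.6 kcal/mol to -3.5 kcal/mol for four in five; this step's correction lies inside that range. A margin of 1.6 kcal/mol around the electronic barrier less 5.1 kcal/mol took in at least four in five of these steps: keep it for a further step. Here: 77.9 kcal/mol with the median correction, 77.0 kcal/mol by the calculation: 0.9 kcal/mol apart, inside the margin.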